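`[CH-:7]=[NH2+:3].C=C=C(C)[CH3:1]`

Two bonds have to be made and one has to be broken: C7-H1 forms, C1-C7 forms, and C1-H1 breaks. The partners are `[CH-:7]=[NH2+:3]`, in which the carbon C7 carries a formal negative charge and is drawn with a double bond to the positively charged nitrogen N3, and `C=C=C(C)[CH3:1]`, in which C1 is a methyl carbon attached to the substituted end of a chain of two cumulated double bonds. The product is `C=C=C(C)[CH2:1][CH2:7][NH2:3]`. Reading the two sides against each other, C7 places itself between C1 and H1: the hydrogen that sat on the methyl carbon ends up on C7, and C7 ends up bonded to C1. The three atoms C1, C7 and H1 form a ring of three at the transition state, while N3 stands outside that ring. The drawn structures also show that C7-N3 drops to a single bond, and both formal charges are gone in the product. The cumulated double bonds and the second methyl group appear unchanged on both sides.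

Several things are open. Where on the path does the transition state lie? Does the hydrogen move at the same pace as the new carbon-carbon bond closes, or is there a sequence? How high is the barrier?

To follow the bonds a measure is needed: bond orders are Wiberg bond orders in the IAO basis. For the energies, what follows is electronic energy at B3LYP-D3(BJ)/def2-SVP in the gas phase wherever nothing else is named, with each barrier counted from the complex of the two partners.

The place to look at is the triangle of C1, C7 and H1 at the top of the path, with attention to how H1 is shared between its two carbons and to the distance between C1 and C7. There, 41% into the stretch of the path in which the bonds change, the electronic energy at B3LYP-D3(BJ)/def2-SVP in the gas phase stands at 17.5 kcal/mol above the complex of the two partners; C7-H1 is 1.24 Å long (bond order 0.62), C1-C7 is 2.46 Å long (0.37), C1-H1 is 1.48 Å long (0.32). On the location of the saddle point, the transition state comes at 41% of the stretch of the path in which the bonds change, and judged by how far the bond changes have come, the transition state is central. The height of this point is the barrier of the step: the path itself has a barrier of 17.5 kcal/mol in electronic energy above the complex of the two partners at B3LYP-D3(BJ)/def2-SVP in the gas phase. A single-point energy on the same geometry yields a barrier of 26.7 kcal/mol in electronic energy above the complex of the two partners at ωB97M-V/def2-TZVP//B3LYP-D3(BJ)/def2-SVP in the gas phase.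

What remains to be watched beyond the top is the carbon-carbon contact, and whether H1 still has any tie to its old carbon. On the product side, 77% into the stretch of the path in which the bonds change, the electronic energy at B3LYP-D3(BJ)/def2-SVP in the gas phase stands at 11.9 kcal/mol below the complex of the two partners; C7-H1 is 1.10 Å long (bond order 0.96), C1-C7 is 2.26 Å long (0.65), C1-H1 is 2.52 Å long (0.00).

That leaves the question of sequence between the hydrogen transfer and the closing of the carbon-carbon bond. In the calculation, along the path C7-H1 changes before C1-C7.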